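`C[C:5](C)=[N+:7](C1CC1)[BH3-:1]>>C[CH:5](C)[N:7](C1CC1)[BH2:1]`

`COc1cccc([N+:7]([BH3-:1])=[C:5](C)C)c1>>COc1cccc([N:7]([BH2:1])[CH:5](C)C)c1`

Read from left to right, both reactions drawn here are of one class: each is a hydride shift from boron to carbon in the Lewis adduct of a borane and an imine.

The single change between the two structures is the group on N7: a cyclopropyl group in the cyclopropyl member, a 3-methoxyphenyl group in the 3-methoxyphenyl member. The cyclopropyl group is a three-membered carbon ring. The 3-methoxyphenyl group is a six-membered benzene ring with a methoxy group meta to the ring carbon bound to nitrogen. Everything else in the two reactants is identical. N7 carries a double bond to C5, a single bond to B1 and the varied group, and it bears the formal positive charge, while B1 bears the formal negative charge. C5 carries two methyl groups and B1 carries three hydrogens, among them H1, the hydrogen that the reaction transfers. In both members the H1-C5 bond forms and the B1-H1 bond breaks, and the C5-N7 bond drops to a single bond. The varied group is attached directly to N7, which is the neighbour of both C5 and B1. Each product is neutral: C5, now carrying the former H1, forms an isopropyl group on N7 with its two methyl groups, and B1 keeps two hydrogens.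

No structure is optimised anew for either level: the geometries are those of B3LYP-D3(BJ)/def2-SVP; the zero of both barriers is the reactant at its lowest located minimum; a gap is called only where it is larger than 1.0 kcal/mol; every barrier below is an electronic energy in the gas phase.

The cyclopropyl member's barrier stands at 25.4 kcal/mol and the 3-methoxyphenyl member's at 25.7 kcal/mol at B3LYP-D3(BJ)/def2-SVP; with 0.3 kcal/mol between the two, the barriers are too close to call.

At ωB97M-V/def2-TZVP, the cyclopropyl member has a barrier of 23.8 kcal/mol and the 3-methoxyphenyl member one of 25.6 kcal/mol; between the two lies a gap of 1.8 kcal/mol, the cyclopropyl member being the lower.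

Going from B3LYP-D3(BJ)/def2-SVP to ωB97M-V/def2-TZVP, the barrier of the cyclopropyl member moves by -1.6 kcal/mol, that of the 3-methoxyphenyl member by -0.1 kcal/mol: the gap (the 3-methoxyphenyl member's barrier less the cyclopropyl member's) goes from +0.3 kcal/mol to +1.8 kcal/mol and so moves by 1.5 kcal/mol.

Across 115 counted pairs of 80 reactions in this class, the median size of a barrier's move is 0.7 kcal/mol, that of a gap's move 0.8 kcal/mol; 1.5 kcal/mol or less is the move of eight gaps in ten; the order that is called at B3LYP-D3(BJ)/def2-SVP, in 75 pairs, stands at ωB97M-V/def2-TZVP in 65, is turned round in none and is too close to call in 10; the count takes in this pair too.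

Should a further pair of this class come up, carry the gap over from B3LYP-D3(BJ)/def2-SVP to ωB97M-V/def2-TZVP unchanged and allow 1.5 kcal/mol, which covers eight cases of ten; a barrier's own median move, 0.7 kcal/mol, does not exceed a gap's 0.8 kcal/mol; none of these numbers says how accurate either level is.

This pair's own move of the gap, 1.5 kcal/mol, lies within the 1.5 kcal/mol that covers eight cases of ten; and an order that cannot be called at B3LYP-D3(BJ)/def2-SVP is called at ωB97M-V/def2-TZVP: the lower barrier is the cyclopropyl member's.

How often such an estimate holds was counted on some computed cases of the class; for further cases it may hold less often.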